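For the step `Cc1ccc([C:7]2=[CH:3][CH2:8]C[CH2:9]2)cc1>>Cc1ccc([C:7]2=[CH:9]C[CH:8]=[CH:3]2)cc1.[H][H]`, how high is the barrier, where on the path does the transition state lie, and how do the bonds change along the way?

The answer starts from the drawing. The five-membered ring carries an aryl group, a benzene ring with a methyl group in the para position, and that aryl group sits on C7. C7 is doubly bonded to C3, and C3 carries one hydrogen and no other group. The two ring atoms that flank this double bond are the ones that give up hydrogen: C8 is joined to C3 and carries H8, and C9 is joined to C7 and carries H9. Each of these two atoms holds a second hydrogen that stays in place. An unlabelled methylene group links C8 and C9 and closes the ring, and none of its bonds changes.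

Reading across the arrow, H8-H9 forms, and H8-C8 and C9-H9 break. C8-C3 rises to a double bond, C7-C9 rises to a double bond, and C3-C7 drops to a single bond. The aryl group stays on C7, and the ring of the organic product still has five atoms. H8 and H9 end up bonded to each other in dihydrogen, the second product.

As drawn, from left to right, this step is a loss of dihydrogen from a five-membered ring (a 1,4-elimination across the ring).

What would one expect from these structures alone? The forecaster reasoned that both hydrogens should leave through a single cyclic transition state. It pictured H8-C8 and C9-H9 stretching with H8-H9 closing and no intermediate on the way. The forecaster concluded that the path would run in one stage. The forecaster reasoned that the step should be endothermic because H8-H9 would be made at the price of H8-C8 and C9-H9. It argued that the ring would hold the two hydrogens apart from each other and that the product would gain only a conjugated diene. The forecaster concluded that the barrier should lie well above the endothermicity. The forecaster inferred that the transition state should be late and should resemble the diene plus a nearly formed dihydrogen molecule. The forecaster thought that the aryl group should slightly ease the cleavage of C9-H9. The forecaster judged that H8-C8 should change before H8-H9 because its neighbouring atom would lack that aryl assistance. The bond between the two hydrogens would then finish forming last.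

Now for the calculation. What follows is electronic energy at B3LYP-D3(BJ)/def2-SVP in the gas phase wherever nothing else is named, with each barrier counted from the minimum at the reactant end of the path. By bond order is meant the Wiberg bond order in the IAO basis. Three bonds are worth watching along the path: H8-H9, H8-C8 and C9-H9.

Where on the path does the transition state lie? The transition state comes at 41% of the stretch of the path in which the bonds change. The saddle point is the place to read all three bonds at once. 41% into the stretch of the path in which the bonds change, the electronic energy at B3LYP-D3(BJ)/def2-SVP in the gas phase stands at 61.0 kcal/mol above the minimum at the reactant end of the path; H8-H9 is 0.99 Å long (bond order 0.49), H8-C8 is 1.59 Å long (0.39), C9-H9 is 1.56 Å long (0.40).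

How high is this climb? It comes out as a barrier of 61.0 kcal/mol in electronic energy above the minimum at the reactant end of the path at B3LYP-D3(BJ)/def2-SVP in the gas phase. Beside it stands a barrier of 64.5 kcal/mol in electronic energy above the minimum at the reactant end of the path at ωB97M-V/def2-TZVP//B3LYP-D3(BJ)/def2-SVP in the gas phase. For the height, the blind forecast of 60.0 kcal/mol for the barrier in electronic energy above the minimum at the reactant end of the path at B3LYP-D3(BJ)/def2-SVP in the gas phase came out 1.0 kcal/mol too low, which counts as a hit. Turning to the place of the saddle point, the blind forecast that the transition state would be late does not hold: judged by how far the bond changes have come, the transition state is central. The forecast that the path would run in one stage holds: the path runs in one stage.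

What do the two breaking bonds do? Along the path H8-C8 and C9-H9 change together. H8-C8 is half changed at 36% of the stretch of the path in which the bonds change, and C9-H9 is half changed at 37% of that stretch. At the transition state, H8-C8 and C9-H9 are about equally far along. As to the sequence, the blind forecast that H8-C8 would change before H8-H9 along the path has the numbers leaning in its favour: they put H8-C8 ahead, though not by enough on every measure for a firm call.

One further point lies past the saddle point, with the same three bonds in view. 97% into the stretch of the path in which the bonds change, the electronic energy at B3LYP-D3(BJ)/def2-SVP in the gas phase stands at 43.8 kcal/mol above the minimum at the reactant end of the path; H8-H9 is 0.77 Å long (bond order 0.92), H8-C8 is 2.17 Å long (0.04), C9-H9 is 2.13 Å long (0.05). At 97% of that stretch the path is not yet at its end: the energy there lies 11.9 kcal/mol above the minimum at the product end of the path. The calculation finds a 31.9 kcal/mol reaction energy in electronic energy between the minima at the two ends of the path at B3LYP-D3(BJ)/def2-SVP in the gas phase.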